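Two reactions are drawn here, and they share one partner, `[CH2-:1][N+:4]#[C:8]CC`. Its methylene end C1 is bonded to N4, and N4 is bonded to C8, which carries an ethyl group. For the methylseleno member, the whole reaction is `CC[C:8]#[N+:4][CH2-:1].C[Se][CH:6]=[CH2:9]>>CC[C:8]1=[N:4][CH2:1][C@H:6]([Se]C)[CH2:9]1`. The alkene in that member is `[CH2:9]=[CH:6][Se]C`, and the alkene in the cyclopropyl member is `[CH2:9]=[CH:6]C1CC1`. In both alkenes, C9 is a plain methylene end and C6 holds the group that differs. The new bonds are C8-C9 and C1-C6, and a ring closes through them. The varied group therefore stands directly on an atom that gains a bond.

What should this change of group do? The forecaster reasoned that the partner would be electron-rich and would welcome an alkene with a lowered empty orbital. The forecaster judged the cyclopropyl group a weak carbon donor that would leave the alkene close to a plain terminal one. The forecaster expected selenium to pull the empty orbital down. The forecaster argued that soft selenium could also stabilize partial charge of either sign at C6. Bending the alkene should also cost less with selenium attached. The forecaster concluded that the methylseleno member would have the lower barrier, and it guessed the size of the gap as well.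

The level is ωB97M-V/def2-TZVP//B3LYP-D3(BJ)/def2-SVP in the gas phase, the energies are given in electronic energy and a barrier is counted from the separated molecules, unless something else is named. On the direction of the change, the blind forecast that the methylseleno member would have the lower barrier holds: the barrier in electronic energy above the separated molecules at ωB97M-V/def2-TZVP//B3LYP-D3(BJ)/def2-SVP in the gas phase for the cyclopropyl member, 7.4 kcal/mol, is higher than that for the methylseleno member, 4.6 kcal/mol. The blind forecast of 2.0 kcal/mol for the gap by which the methylseleno member would lie below the other, both barriers taken in electronic energy above the separated molecules at ωB97M-V/def2-TZVP//B3LYP-D3(BJ)/def2-SVP in the gas phase, came out 0.8 kcal/mol too small, which counts as a hit.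

Going from one member to the other in the calculation, the barrier in electronic energy above the separated molecules at ωB97M-V/def2-TZVP//B3LYP-D3(BJ)/def2-SVP in the gas phase of the cyclopropyl member lies 2.8 kcal/mol above that of the methylseleno member. A second pair of barriers stands beside these: the barrier in electronic energy above the separated molecules at B3LYP-D3(BJ)/def2-SVP in the gas phase for the methylseleno member, 2.3 kcal/mol, is lower than that for the cyclopropyl member, 4.7 kcal/mol.

What do the two saddle points look like, starting at the atom that carries the varied group? The bond to ask about is C1-C6, which closes on that atom. C1-C6 at the transition state of the methylseleno member, 2.62 Å, is longer than that bond at the transition state of the cyclopropyl member, 2.53 Å.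

The other new bond is C8-C9, which closes at C9, the atom next to C6. Set against it in each member, C1-C6 at the transition state of the methylseleno member, 2.62 Å, is longer than C8-C9, 2.38 Å, and C1-C6 at the transition state of the cyclopropyl member, 2.53 Å, is longer than C8-C9, 2.40 Å.

How far has each bond come by the saddle point? By bond order is meant the Wiberg bond order in the IAO basis, at B3LYP-D3(BJ)/def2-SVP. The two members are about the same in the C8-C9 distance, the share of its change in bond order that C8-C9 has made and the share of its change in bond order that C1-C6 has made, all at the transition state. At the transition state of the methylseleno member, C8-C9 and C1-C6 are about equally far along, and C8-C9 and C1-C6 are about equally far along at the transition state of the cyclopropyl member. As for the place on the path, the transition state is early in both members.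

Where does the step end? The reaction energy in electronic energy between the separate, relaxed molecules of the two sides at ωB97M-V/def2-TZVP//B3LYP-D3(BJ)/def2-SVP in the gas phase for the methylseleno member, -78.7 kcal/mol, and that for the cyclopropyl member, -77.7 kcal/mol, are about the same.

Which C1-C6 distance goes with which barrier in this pair?

In this pair the lower barrier in electronic energy above the separated molecules at ωB97M-V/def2-TZVP//B3LYP-D3(BJ)/def2-SVP in the gas phase goes with the longer C1-C6 distance at the transition state.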